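`C[C:4](=[O:8])[N:9](C1CCCC1)[SiH3:5]`

Start with the groups around the reacting atoms: in the left-hand molecule, nitrogen N9 carries a cyclopentyl group and a silyl group, and it is joined to the carbonyl carbon C4, which bears a methyl group and the oxygen O8. Drawn in full, the step is `C[C:4](=[O:8])[N:9](C1CCCC1)[SiH3:5]>>C/[C:4]([O:8][SiH3:5])=[N:9]\C1CCCC1`. The step drawn here, read from left to right, is a 1,3-shift of a silyl group from nitrogen to oxygen. The left-hand molecule is an amide whose nitrogen has three partners: C4, the silicon Si5 and the ring carbon of the cyclopentyl group. Its oxygen O8 has one partner, C4, through a double bond. The right-hand molecule is a silyl imidate: O8 now has two partners, C4 and Si5, and N9 has two, C4 and the ring carbon of the cyclopentyl group. Si5-O8 is the new bond on the product side, and Si5-N9 is gone. Si5 passes from N9 to O8 with its three hydrogens. C4-O8 drops to a single bond, and N9-C4 rises to a double bond. The two sides hold the same atoms, so the step is an isomerisation with one molecule on each side.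

All energies are electronic energies in the gas phase; by reaction energy is meant the difference between the reactant and the product, each at its lowest located minimum; both levels are run on one set of geometries, from B3LYP-D3(BJ)/def2-SVP. At B3LYP/def2-SVP this step's reaction energy is 2.1 kcal/mol; at B3LYP-D3(BJ)/def2-SVP it is 3.9 kcal/mol, a shift of +1.8 kcal/mol. Among the 198 steps counted for this class, the median shift is +1.9 kcal/mol and eight of ten fall between +1.0 kcal/mol and +3.6 kcal/mol; among those counted, this step lies inside that span. For a further step in this class, add 1.9 kcal/mol to the value at B3LYP/def2-SVP, and the result estimates that step's reaction energy at B3LYP-D3(BJ)/def2-SVP, give or take 1.7 kcal/mol, that span's farthest reach from its median; the margin is on the shift between the two levels alone, not on how accurate either level is. For this step the rule yields 2.1 kcal/mol plus 1.9 kcal/mol, that is 4.0 kcal/mol; the calculation at B3LYP-D3(BJ)/def2-SVP has 3.9 kcal/mol; the difference, 0.1 kcal/mol, is inside the margin.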